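Start with what the drawing tells you. In `CC(C)c1cc[c:5](-[c:2]2[n:3][o:7][c:8](=O)[o:6]2)cc1` the ring carbon C2 carries the aryl group through C5, and it has N3 on one side and O6 on the other. N3 is joined to O7, and O7 and O6 both sit on C8, which also carries a carbonyl oxygen outside the ring. The ring in this reactant has five atoms. A carbon dioxide unit is already sitting in it, made up of C8, O7 and the carbonyl oxygen. The rest of the molecule, with C5, N3, C2 and O6, ends up as the isocyanate `CC(C)c1ccc(N=C=O)cc1`.

The whole change is written as `CC(C)c1cc[c:5](-[c:2]2[n:3][o:7][c:8](=O)[o:6]2)cc1>>CC(C)c1cc[c:5]([N:3]=[C:2]=[O:6])cc1.O=[C:8]=[O:7]`. One bond forms, C5-N3. Three bonds break: C5-C2, N3-O7 and C8-O6. C2-O6 rises to a double bond in the isocyanate, and O7-C8 rises to a double bond in the carbon dioxide, `O=[C:8]=[O:7]`. Walk round the ring and the bookkeeping of each atom is simple. O7 starts on N3 and C8 and finishes on C8 alone. O6 starts on C2 and C8 and finishes on C2 alone. N3 starts on C2 and O7 and finishes on C2 and C5. C8 gives up O6 and keeps O7 and its carbonyl oxygen. So in the net change the aryl group moves from C2 to its neighbour N3, and the ring is gone.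

Four reactants are set side by side here, and they differ only in one group on the aryl ring. That group stands on the ring carbon opposite C5, para to it, in every case, and it sits on none of the bonds that change. The isopropyl member is the one drawn above. The others are the ethoxy member, `CCOc1ccc(-c2noc(=O)o2)cc1`, the ethyl member, `CCc1ccc(-c2noc(=O)o2)cc1`, and the difluoromethyl member, `O=c1onc(-c2ccc(C(F)F)cc2)o1`. Each gives its own isocyanate: `CCOc1ccc(N=C=O)cc1` from the ethoxy member, `CCc1ccc(N=C=O)cc1` from the ethyl member and `O=C=Nc1ccc(C(F)F)cc1` from the difluoromethyl member. Sort them by the atom that joins the group to the aryl ring. The ethoxy member stands alone with an oxygen there, and the other three have a carbon. Among those three, the ethyl and isopropyl groups hold only carbon and hydrogen, and the difluoromethyl group has two fluorines on its carbon. The isopropyl group has two methyl groups on that carbon, the ethyl group one.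

The forecaster pictured the moving aryl group as a nucleophile attacking a nitrogen that would be losing its oxygen. The forecaster expected partial positive charge on the aryl ipso carbon and across the ring. It reasoned that electron density fed in from the para position should ease that charge and lower the barrier. It reasoned that withdrawal of density should raise the barrier. The forecaster argued that the ethoxy group would give the lowest barrier through the lone pair on its oxygen. It thought that the two alkyl groups would be weak donors in the middle of the set. The forecaster judged that the isopropyl group would release slightly more than the ethyl group and should stand just below it. The forecaster concluded that the difluoromethyl group would pull density away through its fluorines and should give the highest barrier.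

Now the energies. Energies are given in electronic energy at ωB97M-V/def2-TZVP//B3LYP-D3(BJ)/def2-SVP in the gas phase, unless something else is named, and a barrier is counted from the reactant at its lowest located minimum. On the sequence of the four barriers, the blind forecast that the barriers would rise in the order the ethoxy member, the isopropyl member, the ethyl member and the difluoromethyl member stays open: the calculation does not settle it: in rising order of the barrier in electronic energy above the reactant at its lowest located minimum at ωB97M-V/def2-TZVP//B3LYP-D3(BJ)/def2-SVP in the gas phase: the ethoxy member, 44.7 kcal/mol, and the ethyl member, 45.0 kcal/mol, and the isopropyl member, 45.0 kcal/mol, and the difluoromethyl member, 45.1 kcal/mol, about the same. The spread comes to a range of 0.4 kcal/mol between the lowest and the highest value of the barrier in electronic energy above the reactant at its lowest located minimum at ωB97M-V/def2-TZVP//B3LYP-D3(BJ)/def2-SVP in the gas phase in the series. The functional used for the geometries gives barriers of its own, and their spread is a range of 1.1 kcal/mol between the lowest and the highest value of the barrier in electronic energy above the reactant at its lowest located minimum at B3LYP-D3(BJ)/def2-SVP in the gas phase in the series.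

What does each member release on the way to its isocyanate and carbon dioxide? In rising order of the reaction energy in electronic energy between the separate, relaxed molecules of the two sides at ωB97M-V/def2-TZVP//B3LYP-D3(BJ)/def2-SVP in the gas phase: the difluoromethyl member, -38.7 kcal/mol; the ethyl member, -37.2 kcal/mol, and the isopropyl member, -37.1 kcal/mol, and the ethoxy member, -36.9 kcal/mol, about the same.

Then the saddle point itself, the structure at the top of the climb. The bond to look at here is C8-O6, on the carbon that leaves with the carbon dioxide. How long has it become? In rising order of the length of C8-O6 at the transition state: the ethoxy member, 1.98 Å; the ethyl member, 2.05 Å, and the isopropyl member, 2.06 Å, about the same; the difluoromethyl member, 2.14 Å.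

For the three remaining bonds the optimised structure has C5-N3 at 2.11 Å at the transition state of the ethoxy member, with C5-C2 at 1.52 Å and N3-O7 at 1.97 Å. Next to it stands C5-N3 at 2.13 Å at the transition state of the ethyl member, with C5-C2 at 1.53 Å and N3-O7 at 1.95 Å. The same three bonds appear as C5-N3 at 2.13 Å at the transition state of the isopropyl member, with C5-C2 at 1.52 Å and N3-O7 at 1.95 Å. For the fourth structure there is C5-N3 at 2.15 Å at the transition state of the difluoromethyl member, with C5-C2 at 1.53 Å and N3-O7 at 1.93 Å.

Distances alone leave open how far each bond has come, and for that one more convention is needed: by bond order is meant the Wiberg bond order in the IAO basis, at B3LYP-D3(BJ)/def2-SVP. The transition state is central in all four members. On average the four forming and breaking bonds stand at 44% of their change in bond order at the transition state of the ethoxy member, and on average the four forming and breaking bonds stand at 45% of their change in bond order at the transition state of the difluoromethyl member. The two alkyl members stand beside these: on average the four forming and breaking bonds stand at 45% of their change in bond order at the transition state of the ethyl member, and on average the four forming and breaking bonds stand at 45% of their change in bond order at the transition state of the isopropyl member. How evenly the bonds change is put into one number, and for that the calculation gives a synchronicity of 0.63 at the transition state of the ethoxy member and a synchronicity of 0.61 at the transition state of the ethyl member. Alongside them stand a synchronicity of 0.61 at the transition state of the isopropyl member and a synchronicity of 0.59 at the transition state of the difluoromethyl member.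

Inside one structure the bonds can also be set against each other, pair by pair. Take the two bonds at C5: at the transition state of the ethoxy member, C5-C2 and C5-N3 are about equally far along. At the transition state of the ethyl member, C5-C2 and C5-N3 are about equally far along, and C5-C2 and C5-N3 are about equally far along at the transition state of the isopropyl member. Now the two ring bonds, N3-O7 and C8-O6, against those at C5. At the transition state of the ethoxy member, C5-N3 is less advanced than N3-O7, and at the transition state of the ethoxy member, C5-C2 is less advanced than C8-O6. At the transition state of the ethoxy member, C8-O6 and N3-O7 are about equally far along. N3-O7 is further along than C5-N3 at the transition state of the difluoromethyl member, and at the transition state of the difluoromethyl member, C5-C2 is less advanced than C8-O6. N3-O7 is further along than C5-C2 at the transition state of the isopropyl member, and at the transition state of the ethyl member, C5-N3 is less advanced than C8-O6.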